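The forecaster thought of the separated charges on seeing the reaction `CO[C@H]1[C@@H](O)[C@@H](CO)[N@H+:6]([C@@:7](Oc2ccccc2)(OC(C)(C)C)[O-:3])[C@H]1c1c[nH]c2c(O)ncnc12.c1cc[nH:5][c:10](=[O:1])c1>>CC(C)(C)O[C@:7]([N:6]1[C@@H](c2c[nH]c3c2ncnc3O)[C@H]([C@@H](O)[C@H]1CO)OC)([OH:3])Oc1ccccc1.c1[c:10]([OH:1])[n:5]ccc1`. The drawing shows a proton relay by way of 2-pyridone which converts a zwitterionic tetrahedral adduct into the neutral form.

In the substrate, N6 belongs to a five-membered ring and bears H6 and C7, and it carries a formal positive charge. C7 bears a phenoxy group, a tert-butoxy group and O3, which carries a formal negative charge. In the pyridone, N5 bears H5 and C10 bears the carbonyl oxygen O1. Two bonds form, O3-H5 and H6-O1, and two break, N6-H6 and N5-H5. In the products both formal charges are gone, and the pyridone appears as the hydroxypyridine, with the former H6 on O1.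

In the gas phase, separated charges on nearby atoms should be very unfavourable, and neutralising them should release a great deal of energy. The forecaster reasoned that O3 is a very strong base, tempered somewhat by the phenoxy and tert-butoxy oxygens on C7. It judged N6 a poor base because N6 is attached to a carbon bearing three oxygens. H6 should therefore be acidic. The pyridone should pay a cost on tautomerising, but that cost should be small beside the gain from removing the charges. The forecaster pictured a concerted but strongly asynchronous step. H5 should move first and should lie largely on O3 at the transition state. That should leave a pyridinolate-like partner, which should pull H6 from N6. The remaining hurdle should be small. The free energy barrier should stay close to the electronic one because little entropy should be lost on reaching the transition state. A strongly downhill step should have a transition state that is early with respect to H6. The forecaster expected N6-H6 to be stretched only moderately beyond its normal length, and H6 should stay clearly farther from O1.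

OrbMol v2 (a neural network potential) supplied the structures and energies. Values are gas-phase free energy (1 atm, 298 K, low modes treated after Grimme), measured from the reactant-side minimum; at the reactant end the molecules form a single complex.

The step comes with a reaction energy of 0.1 kcal/mol between the two end minima, the products lying together as one complex. At this level and between these minima, the step is less favourable than the strongly downhill one that was forecast. The calculation finds a barrier that comes to 3.5 kcal/mol. The blind forecast of 3.0 kcal/mol for the barrier was 0.5 kcal/mol too low. Just one starting conformer and arrangement of the partners was followed.

Now the geometry. The reactant has N6-H6 measuring 1.04 Å in the path's first minimum and an N5-H5 distance of 1.05 Å at the reactant end. Around H5, the transition state has N5-H5 at 1.59 Å at the saddle and an O3-H5 distance of 1.04 Å at the saddle point. The product side shows O3-H5 at 0.99 Å in the path's last minimum.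

GFN2-xTB provided the Wiberg bond orders. For the atoms around H5, the saddle point has O3-H5 with a bond order of 0.69 in the transition structure and N5-H5 with a bond order of 0.16. The two carbon-oxygen bonds appear as C7-O3 with a bond order of 1.06 and O1-C10 with a bond order of 1.32. Around H6, the same structure has N6-H6 with a bond order of 0.53 and H6-O1 with a bond order of 0.35.

The bond that H6 breaks on the nitrogen side comes next, with N6-H6 at 1.21 Å in the transition structure. The guess of 1.17 Å for N6-H6 turned out 0.04 Å too short. N5-H5 at the saddle, 1.59 Å, is longer than N6-H6, 1.21 Å.

On the oxygen side of H6, the product has H6-O1 measuring 0.99 Å at the end of the path. The computed saddle point shows H6-O1 at 1.31 Å at the saddle point. The forecast of 1.40 Å for H6-O1 ended up 0.09 Å too long. The potential was fitted to ωB97M-V/def2-TZVPD. The energy of the saddle point was lowered by three tenths of a kcal/mol, to match DFT on similar steps.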